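Let us start with what the drawing gives us: `C=C[N:7]=[N+:5]=[N-:4].CC(=O)[C:6](C)=[CH2:8]>>C=C[N:7]1[N:5]=[N:4][C@@:6](C)(C(C)=O)[CH2:8]1`. The azide `C=C[N:7]=[N+:5]=[N-:4]` carries a vinyl group on N7, and the alkene `[CH2:8]=[C:6](C)C(C)=O` carries a methyl group and an acetyl group on C6, with C8 as its methylene end. N7-C8 and N4-C6 are the two bonds that form, and the ring closes with five atoms: N7, N5, N4, C6 and C8. The second member has a methoxymethyl group on C6 in place of the acetyl group: `[CH2:8]=[C:6](C)COC`. The azide stays as it is. The varied group stands directly on C6, an atom of the new bond N4-C6.

The forecaster reasoned that conjugation with the acetyl group would make this alkene an electron-poor partner. The forecaster argued that the carbonyl would lower the alkene's empty orbital and that charge transfer into it would stabilise the transition state. It thought that the saturated methoxymethyl group could not conjugate with the alkene and would leave an essentially unactivated partner. It judged that the lost conjugation at the transition state would cost the acetyl member less than that orbital gain. The forecaster expected the acetyl member to have the lower barrier, and it guessed a size for the gap as well.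

What follows is electronic energy at ωB97M-V/def2-TZVP on geometries from B3LYP-D3(BJ)/def2-SVP in the gas phase, with each barrier counted from the separated molecules, wherever nothing else is named. The blind forecast that the acetyl member would have the lower barrier holds: the barrier in electronic energy above the separated molecules at ωB97M-V/def2-TZVP//B3LYP-D3(BJ)/def2-SVP in the gas phase for the methoxymethyl member, 21.2 kcal/mol, is higher than that for the acetyl member, 18.6 kcal/mol. On the size of the gap, the blind forecast of 3.0 kcal/mol for the gap by which the acetyl member would lie below the other, both barriers taken in electronic energy above the separated molecules at ωB97M-V/def2-TZVP//B3LYP-D3(BJ)/def2-SVP in the gas phase, came out 0.4 kcal/mol too large, which counts as a hit. From one member to the other, the barrier in electronic energy above the separated molecules at ωB97M-V/def2-TZVP//B3LYP-D3(BJ)/def2-SVP in the gas phase of the methoxymethyl member lies 2.6 kcal/mol above that of the acetyl member.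

Now we look at each transition state. Charges are IAO charges and bond orders are Wiberg bond orders in the IAO basis, at B3LYP-D3(BJ)/def2-SVP. On the position along the path, the transition state is early in both members. How far have the forming bonds come, and what sits on N4? The two members are about the same in the mean share of their change in bond order that the two forming bonds have made and the charge on N4, all at the transition state.

We go to the atom that carries the varied group. At C6, the charge on C6 at the transition state of the methoxymethyl member, 0.01 e, is more positive than that at the transition state of the acetyl member, -0.06 e. The old double bond joins C6 to C8, and at that end the charge on C8 at the transition state of the acetyl member, -0.21 e, is more positive than that at the transition state of the methoxymethyl member, -0.24 e. The new bond from C8 runs to N7, and there the two members show a charge of -0.15 e on N7 at the transition state of the acetyl member and a charge of -0.17 e on N7 at the transition state of the methoxymethyl member.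

How evenly do the two forming bonds change? The synchronicity at the transition state of the acetyl member, 0.88, is smaller than that at the transition state of the methoxymethyl member, 0.96.

Where does the step end? The reaction energy in electronic energy between the separate, relaxed molecules of the two sides at ωB97M-V/def2-TZVP//B3LYP-D3(BJ)/def2-SVP in the gas phase for the acetyl member, -32.2 kcal/mol, is higher than that for the methoxymethyl member, -35.2 kcal/mol.

Finally, we set the two barriers side by side once more on the board: the barrier in electronic energy above the separated molecules at B3LYP-D3(BJ)/def2-SVP in the gas phase for the acetyl member, 11.9 kcal/mol, is lower than that for the methoxymethyl member, 14.4 kcal/mol.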